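`C/[CH:5]=[C:7](\CC#N)[O:9][B:6](C)C.C[CH:4]=[O:3]`

Two bonds have to be made, C5-C4 and B6-O3, and one has to be broken, O9-B6, in this reaction: `C/[CH:5]=[C:7](\CC#N)[O:9][B:6](C)C.C[CH:4]=[O:3]>>C[C@@H:5]([C:7](CC#N)=[O:9])[C@@H:4](C)[O:3][B:6](C)C`. The step drawn here, read from left to right, is an aldol addition of a boron enolate to an aldehyde over a ring of six in which boron passes from the enolate's oxygen to the aldehyde's.

The left side holds two molecules. In the enolate, C5 carries a methyl group and a hydrogen and is double-bonded to C7. C7 carries a cyanomethyl group and O9, and O9 is bonded to B6, which holds two methyl groups. The aldehyde is acetaldehyde: C4 carries a methyl group and a hydrogen and is double-bonded to O3.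

The right side holds one molecule, a ketone with a boron-bearing oxygen on its carbon chain. C7-O9 rises to a double bond, which makes C7 the ketone carbon, flanked by the cyanomethyl group and C5. C5-C7 drops to a single bond. C5 now has four single bonds: to its methyl group, its hydrogen, C7 and C4. O3-C4 also drops to a single bond. C4 carries its methyl group, its hydrogen, C5 and O3, and O3 links C4 to B6. C4 and C5 are both stereocentres in the product, each drawn with a defined configuration.

One set of geometries, optimised at B3LYP-D3(BJ)/def2-SVP, serves both levels; the comparison is of electronic energies in the gas phase; a reaction energy is the difference between the separate, relaxed molecules of the two sides. For this step the calculation gives a reaction energy of -28.3 kcal/mol at M06-2X/def2-TZVP and of -29.2 kcal/mol at ωB97M-V/def2-TZVP; the shift is -0.9 kcal/mol. In this class, with 54 steps counted, shifts run from -1.0 kcal/mol to -0.2 kcal/mol in eight cases of ten, with a median of -0.7 kcal/mol; this step is among those counted and lies inside that span. On a further step of the class, take 0.7 kcal/mol off the value at M06-2X/def2-TZVP, and the result estimates that step's reaction energy at ωB97M-V/def2-TZVP, usually to within 0.5 kcal/mol (how far that span reaches from its median); the margin tells how well the one level can stand in for the other in this class, not how accurate either is. For this step the rule yields -28.3 kcal/mol less 0.7 kcal/mol, that is -29.0 kcal/mol, against -29.2 kcal/mol at ωB97M-V/def2-TZVP; the two values lie 0.2 kcal/mol apart, inside the margin.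

How often such an estimate holds was counted on some computed cases of the class; for further cases it may hold less often.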